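`c1ccc([N+:2](=[CH2:4])[O-:5])cc1.Br[C:6]#[CH:9]`

Two bonds have to be made in this reaction, C4-C6 and O5-C9: `c1ccc([N+:2](=[CH2:4])[O-:5])cc1.Br[C:6]#[CH:9]>>Br[C:6]1=[CH:9][O:5][N:2](c2ccccc2)[CH2:4]1`. No bond is drawn as breaking outright. C4-N2 drops to a single bond, and C6-C9, a triple bond on the left, is drawn as a double bond in the product. Reading the drawing the way I read any scheme, C4 is the methylene end of the nitrone, N2 carries the phenyl group and a formal plus charge, and O5 carries a formal minus charge. On the alkyne, C6 carries the bromine and C9 carries a hydrogen. The methylene carbon therefore joins the bromine-bearing carbon, and the oxygen joins the hydrogen-bearing carbon. The drawn product is a five-membered ring with no formal charges, the bromine still on C6 and the phenyl group still on N2. The step drawn here, read from left to right, is a 1,3-dipolar cycloaddition of a nitrone to an alkyne.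

The saddle point and the minima on both sides were optimised at B3LYP-D3(BJ)/def2-SVP, and at that saddle point the reacting atoms form a five-membered ring. The other two levels, PBE0-D3(BJ)/def2-TZVP and ωB97X-D/def2-TZVP, are single points on those structures. How high is the barrier for these two molecules to meet? How far apart do the levels put that number?

Throughout, energies are given in electronic energy at B3LYP-D3(BJ)/def2-SVP in the gas phase and a barrier is counted from the separated molecules, unless something else is named. The calculation gives a barrier that comes to 4.7 kcal/mol above the separated molecules, in electronic energy at B3LYP-D3(BJ)/def2-SVP in the gas phase. The first single point on the same structures yields a barrier that comes to 7.0 kcal/mol above the separated molecules, in electronic energy at PBE0-D3(BJ)/def2-TZVP//B3LYP-D3(BJ)/def2-SVP in the gas phase. The second single point yields a barrier that comes to 11.6 kcal/mol above the separated molecules, in electronic energy at ωB97X-D/def2-TZVP//B3LYP-D3(BJ)/def2-SVP in the gas phase.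

Next comes the other end of the step, the finished ring against the two starting molecules. For the level of the optimisation, the computed figure is a reaction energy of -58.4 kcal/mol between the separate, relaxed molecules of the two sides, in electronic energy at B3LYP-D3(BJ)/def2-SVP in the gas phase. The first single point puts the ring at a reaction energy of -60.0 kcal/mol between the separate, relaxed molecules of the two sides, in electronic energy at PBE0-D3(BJ)/def2-TZVP//B3LYP-D3(BJ)/def2-SVP in the gas phase. The second single point puts it at a reaction energy of -55.8 kcal/mol between the separate, relaxed molecules of the two sides, in electronic energy at ωB97X-D/def2-TZVP//B3LYP-D3(BJ)/def2-SVP in the gas phase.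

When I meet a barrier in a paper, I look for the level printed beside it, and here is what that label is worth for this one saddle point. Taking the levels in the same order, in electronic energy in the gas phase, the change from B3LYP-D3(BJ)/def2-SVP to PBE0-D3(BJ)/def2-TZVP//B3LYP-D3(BJ)/def2-SVP raises the barrier, counted from the separated molecules, by 2.3 kcal/mol. For the remaining level, in electronic energy in the gas phase, the change from B3LYP-D3(BJ)/def2-SVP to ωB97X-D/def2-TZVP//B3LYP-D3(BJ)/def2-SVP raises the barrier, counted from the separated molecules, by 6.9 kcal/mol.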